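`COC(=O)[C:5]#[N+:1][S-:9].CC(C)C(=O)[CH:7]=[CH2:6]`

The groups at the reacting atoms can be read off the drawing, where a methyl ester group sits on C5 and an isopropyl ketone group sits on C7: `COC(=O)[C:5]#[N+:1][S-:9].CC(C)C(=O)[CH:7]=[CH2:6]>>COC(=O)[C:5]1=[N:1][S:9][C@@H:7](C(=O)C(C)C)[CH2:6]1`. The step drawn here, read from left to right, is a 1,3-dipolar cycloaddition of a nitrile sulfide to an alkene. Two molecules stand on the left. In the first, C5 is triple-bonded to N1, and N1 is bonded to the terminal sulfur, S9; the formal charges are a plus on N1 and a minus on S9. The second is an alkene whose C6 is a methylene end and whose C7 carries one hydrogen, with the ketone's carbonyl carbon bonded directly to C7. One molecule stands on the right, and it bears no formal charges. Its ring has five members: three carbons, one nitrogen and one sulfur. Two bonds form. C5-C6 joins the ester-bearing carbon to the methylene end of the alkene, and S9-C7 joins the terminal sulfur to the ketone-bearing carbon. C6-C7 drops to a single bond, and C5-N1, triple in the first molecule, is drawn as a double bond in the product. The methylene carbon C6 stands between the two carbons that bear the ester and the ketone. C7 is a stereocentre in the product, drawn in one configuration. The class is one in which two molecules become one; the two reaction energies told here are taken between the separate, relaxed molecules of the two sides, as the product side's energy less the reactant side's; a single level serves throughout, B3LYP-D3(BJ)/def2-SVP in the gas phase, for geometries and harmonic frequencies too; 298.15 K, every species an ideal gas at 1 atm. In electronic energy the reaction energy is -49.9 kcal/mol, in free energy -33.2 kcal/mol: this step's correction comes to +16.7 kcal/mol. The entropy term alone comes to +14.3 kcal/mol: the product is one molecule where two moved and turned freely, and that motion is now vibration; beside the entropy term stands +2.4 kcal/mol of zero-point energy and thermal enthalpy. Over all 22,021 computed steps in which two molecules become one, whatever their class, none larger than 28 non-hydrogen atoms, the corrections have their median at +18.1 kcal/mol; +16.1 kcal/mol to +19.7 kcal/mol holds four in five; for a step whose class is not counted, that gives: electronic reaction energy plus 18.1 kcal/mol, margin 2.0 kcal/mol. The margin is too narrow for some kinds of joining, though, whose correction is only about 15 kcal/mol. Set apart as this class, 792 counted steps show a median correction of +17.5 kcal/mol, with +16.2 kcal/mol to +18.8 kcal/mol for four in five; this step lies inside that range. The reaction energy in free energy of a further step of this class is estimated by its electronic reaction energy plus 17.5 kcal/mol, the margin being 1.3 kcal/mol, as far as that range reaches from the median; it is the correction's spread that the margin measures: how accurate the reaction energy is at this level is another matter. On this step the coarser rule gives -31.8 kcal/mol against -33.2 kcal/mol computed: 1.4 kcal/mol apart, inside the coarser rule's margin of 2.0 kcal/mol. By the class's median, -49.9 kcal/mol plus 17.5 kcal/mol, the estimate for this step is -32.4 kcal/mol: a gap of 0.8 kcal/mol to the computed -33.2 kcal/mol, inside the class's margin of 1.3 kcal/mol; on this step the class's rule is the closer of the two. B3LYP-D3(BJ)/def2-SVP puts this step's electronic reaction energy too high: on the same geometries ωB97M-V/def2-TZVP gives -59.1 kcal/mol.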